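`Clc1cccc([C:7]#[N+:8][O-:5])c1.CO[C:3]#[CH:6]`

Let us keep our eyes on one position, the group on C3, where four groups are tried: methoxy, methyl, methoxymethyl and ethoxy. We draw the methoxy member on the board as `Clc1cccc([C:7]#[N+:8][O-:5])c1.CO[C:3]#[CH:6]>>CO[c:3]1[o:5][n:8][c:7](-c2cccc(Cl)c2)[cH:6]1`. On the left stands `[O-][N+]#Cc1cccc(Cl)c1`, the partner common to all four, and next to it `C#COC`, the alkyne that carries the varied group.

Now we read the labels. The terminal oxygen O5 of the first molecule is joined to N8, and N8 is joined to C7, the carbon that bears the chlorophenyl ring. In the alkyne, C3 holds the varied group and C6 holds a hydrogen. Two bonds form in every member, C7-C6 and O5-C3, and the drawing shows no bond breaking. At the transition state the reacting atoms form a ring of five atoms: C7, N8, O5, C3 and C6. The product `COc1cc(-c2cccc(Cl)c2)no1` carries these atoms as its ring.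

What differs sits directly on C3, the carbon that takes up the new bond to O5. C6, the carbon that takes up the new bond to C7, carries the same hydrogen in all four members. As drawn, the four fall into two pairs. In the methoxy and ethoxy members an oxygen is bonded directly to C3, and the ethoxy partner `[CH:6]#[C:3]OCC` has an ethyl group on that oxygen in place of the methyl group. In the methyl and methoxymethyl members, `[CH:6]#[C:3]C` and `[CH:6]#[C:3]COC`, a carbon is bonded to C3, and in the methoxymethyl member the oxygen stands one methylene away from C3.

Two questions stay open. How high is the climb to the transition state in each member, and does the pairing on the drawing show up in it? And what else changes from member to member along with that climb?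

The level is ωB97M-V/def2-TZVP//B3LYP-D3(BJ)/def2-SVP in the gas phase, the energies are given in electronic energy and a barrier is counted from the separated molecules, unless something else is named. With that agreed, we write the barriers on the board. In rising order of the barrier in electronic energy above the separated molecules at ωB97M-V/def2-TZVP//B3LYP-D3(BJ)/def2-SVP in the gas phase: the methoxymethyl member, 12.9 kcal/mol, and the ethoxy member, 13.1 kcal/mol, and the methoxy member, 13.4 kcal/mol, about the same; the methyl member, 14.6 kcal/mol.

The next quantity is the reaction energy, from the two separate reactants to the finished ring. How does it run across the four members? In rising order of the reaction energy in electronic energy between the separate, relaxed molecules of the two sides at ωB97M-V/def2-TZVP//B3LYP-D3(BJ)/def2-SVP in the gas phase: the methoxy member, -95.5 kcal/mol, and the ethoxy member, -95.0 kcal/mol, about the same; the methoxymethyl member, -86.7 kcal/mol, and the methyl member, -86.1 kcal/mol, about the same.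

Now we go to the transition states themselves and take the new bond at the varied carbon. How long is O5-C3 there in each member? In rising order of the length of O5-C3 at the transition state: the methoxymethyl member, 2.38 Å; the methyl member, 2.42 Å; the methoxy member, 2.71 Å; the ethoxy member, 2.79 Å.

Length is one measure of a forming bond, and its bond order is another. For that second measure we fix the meaning: by bond order is meant the Wiberg bond order in the IAO basis, at B3LYP-D3(BJ)/def2-SVP. Where on the path do these saddle points stand? The transition state is early in all four members. We start with the pair that has oxygen on C3, and in the methoxy case C7-C6 has made 23% of its change in bond order at the transition state of the methoxy member, while O5-C3 has made 11% of its change in bond order. Beside it we write the ethoxy case, where C7-C6 has made 24% of its change in bond order at the transition state of the ethoxy member, while O5-C3 has made 10% of its change in bond order. Turning to the pair with carbon on C3, we note for the methyl case that C7-C6 has made 22% of its change in bond order at the transition state of the methyl member, while O5-C3 has made 15% of its change in bond order. For the methoxymethyl case we note that C7-C6 has made 22% of its change in bond order at the transition state of the methoxymethyl member, while O5-C3 has made 15% of its change in bond order.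

How evenly do the two forming bonds change in each member? In rising order of the synchronicity at the transition state: the ethoxy member, 0.61, and the methoxy member, 0.64, about the same; the methyl member, 0.81, and the methoxymethyl member, 0.82, about the same.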